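`Brc1ccc([C:6]([CH:1]=[C:8]=[O:7])=[O:9])cc1.C[C:3]#[CH:2]>>C[c:3]1[o:9][c:6](-c2ccc(Br)cc2)[cH:1][c:8](=[O:7])[cH:2]1`

`Brc1ccc([C:6]([CH:1]=[C:8]=[O:7])=[O:9])cc1.CO[C:3]#[CH:2]>>CO[c:3]1[o:9][c:6](-c2ccc(Br)cc2)[cH:1][c:8](=[O:7])[cH:2]1`

The two reactions shown share their class: either one, taken from left to right as drawn, is a [4+2] cycloaddition of an alpha-oxoketene with an alkyne to a 4H-pyran-4-one.

A single group separates the two members: C3 of the alkyne carries a methyl group in the methyl member and a methoxy group in the methoxy member. On the left-hand side of each reaction stand two molecules. One, common to both members, has a bromophenyl group on the ketone carbon C6, which is double-bonded to O9 and joined to C1; C1 is double-bonded to the ketene carbon C8, and C8 is double-bonded to O7. The other is a terminal alkyne, with its triple bond between C2, which bears hydrogen, and C3. On the right-hand side of each reaction stands one molecule with a six-membered ring that holds one oxygen atom. Around that ring stand O9, C3, C2, C8, C1 and C6, with O7 as a carbonyl oxygen on C8. Two bonds form, O9-C3 and C8-C2: the right-hand side has them and the left-hand side has not. No bond breaks: each pair of atoms joined on the left-hand side is still joined on the right-hand side. Among those pairs, O9-C6 and C1-C8 each drop to a single bond, C6-C1 rises to a double bond, and C3-C2, a triple bond on the left-hand side, is a double bond on the right-hand side. The changed group sits directly on C3, an atom whose bonds change: on the alkyne carbon on the left-hand side, on the ring carbon between O9 and C2 on the right-hand side. In the methoxy member its oxygen is the atom attached to C3, and its methyl carbon is bonded to that oxygen.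

For both members the reaction energy is taken between the separate, relaxed molecules of the two sides, right-hand side less left-hand side; the four reaction energies are electronic energies, computed at B3LYP-D3(BJ)/def2-SVP; the structures of reactants and products were optimised once, in the gas phase, and both media use them; which member has the lower, that is the more negative, reaction energy is said only for differences above 1.0 kcal/mol. In the gas phase the reaction energy of the methyl member is -63.6 kcal/mol and that of the methoxy member -75.8 kcal/mol, so that the methoxy member lies 12.2 kcal/mol lower. In a conductor-like polarizable continuum model of toluene the methyl member shows a reaction energy of -63.2 kcal/mol, the methoxy member one of -75.6 kcal/mol: the methoxy member is lower in reaction energy by 12.4 kcal/mol. The difference, the methoxy member's reaction energy less the methyl member's, is itself a reaction energy: that of a formal exchange, the methoxy member's reaction run forwards and the methyl member's run backwards. The methyl member's reaction energy shifts by +0.4 kcal/mol between the gas phase and the conductor-like model of toluene; the methoxy member's shifts by +0.2 kcal/mol; with its sign, the difference is -12.2 kcal/mol before and -12.4 kcal/mol after the change, 0.2 kcal/mol apart. For 333 pairs from 229 reactions of the class, a pair's difference changes by a median of 0.2 kcal/mol, against 0.6 kcal/mol for a reaction energy alone, both as sizes; in eight pairs out of ten the change is 0.5 kcal/mol or less; for the 217 pairs that can be ranked in the gas phase, the ranking in the conductor-like model of toluene is the same in 207, reversed in none and too close to call in 10; this pair is part of that count. Given a further pair from this class, the difference in the gas phase is kept as the estimate in the conductor-like model of toluene, with 0.5 kcal/mol either way covering eight cases out of ten; in 207 of the 217 ranked pairs the lower member stays the same; one reaction energy alone shifts by 0.6 kcal/mol in the median, at least double the 0.2 kcal/mol of a difference; the accuracy of the continuum model is not what these counts test. The rule, applied to this pair, misses by 0.2 kcal/mol, within the 0.5 kcal/mol allowed; the methoxy member stays the lower member, in the gas phase and in the conductor-like model of toluene.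

How often such an estimate holds was counted on some computed cases of the class; for further cases it may hold less often.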